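I start with what the forecaster could see. It had the two structures, the list of bonds that change, the method and the questions. It had no number from the calculation.

I look at the same drawing. The reactant is `O=[C:2]1CN[CH:7]=[N:5][O:8]1`. It is a six-membered ring. C2 carries a carbonyl oxygen and is bonded to the ring oxygen O8. O8 is bonded to N5. N5 is double-bonded to C7. The product is `O=[C:2]1CN[CH:7]2[N:5]1[O:8]2`. There C2 is bonded to N5, and O8 bridges N5 and C7 in a three-membered ring fused to a five-membered ring. I tick off the changes. N5-C2 forms. C7-O8 forms. C2-O8 breaks. C7-N5 drops to a single bond. The reacting atoms C2, N5, C7 and O8 make a ring of four atoms at the transition state.

Now the forecaster's reasoning. It reasoned that three bonds changing at once through a tight bridged arrangement should be costly. It thought that N5 would be a poor nucleophile because it is bound to oxygen, and it thought that O8 would not be a strong one either. It expected a small fused ring in the product to make the step strongly uphill. The forecaster concluded that the barrier should be very high. The forecaster inferred that the transition state should look like the product, so it guessed a late one. It expected C2-O8 to be stretched a long way there. It expected N5-C2 to be largely made, though still somewhat longer than its final length.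

I turn to the calculation, geometry first. The reference lengths are C2-O8 measuring 1.35 Å at the reactant end of the path and N5-C2 measuring 1.47 Å at the product end of the path. The saddle point shows 1.52 Å for N5-C2 and 2.15 Å for C7-O8 and 1.66 Å for C2-O8 at the transition state. It carries a single imaginary frequency of 457i cm-1. What moves in that mode? Of the stretching of the three forming and breaking bonds in the imaginary mode, C2-O8 makes up 69%.

How far has each bond gone? One convention before I read that off: bond orders are Wiberg bond orders in the IAO basis and charges are IAO charges, at B3LYP-D3(BJ)/def2-SVP. The calculation gives an N5-C2 bond order of 0.77 at the transition state and a C2-O8 bond order of 0.51. For the third bond, C7-O8 has made 13% of its change in bond order. Over the whole set, the three forming and breaking bonds have made 49% of their change in bond order on average. As for the sequence, along the path N5-C2 changes before C7-O8, and along the path C7-O8 lags behind C2-O8. On the shape of the route, the path has a single stage.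

The charges come next. On the departing oxygen the calculation gives -0.23 e on O8 at the reactant end of the path and -0.43 e on O8 at the transition state. On the carbon it will close onto, it gives 0.09 e on C7 at the reactant end of the path and 0.24 e on C7 at the transition state.

Now I need energies, and the convention for them: unless something else is named, an energy here is an electronic energy at ωB97M-V/def2-TZVP on geometries from B3LYP-D3(BJ)/def2-SVP in the gas phase, and a barrier is counted from the minimum at the reactant end of the path. The calculation gives a barrier of 61.9 kcal/mol in electronic energy above the minimum at the reactant end of the path at ωB97M-V/def2-TZVP//B3LYP-D3(BJ)/def2-SVP in the gas phase. For the two ends it gives a reaction energy of 23.6 kcal/mol in electronic energy between the minima at the two ends of the path at ωB97M-V/def2-TZVP//B3LYP-D3(BJ)/def2-SVP in the gas phase.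

I go through the verdicts one at a time. On the height of the climb: the blind forecast of 56.0 kcal/mol for the barrier in electronic energy above the minimum at the reactant end of the path at ωB97M-V/def2-TZVP//B3LYP-D3(BJ)/def2-SVP in the gas phase came out 5.9 kcal/mol too low. On the new bond to nitrogen: the blind forecast of 1.62 Å for N5-C2 at the transition state came out 0.10 Å too long, which counts as a hit. On the breaking bond: the forecast of 1.95 Å for C2-O8 came out 0.29 Å too long. On where the saddle point lies: the blind forecast that the transition state would be late does not hold: the saddle point is central.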